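How high is the barrier here? I turn to the drawing. `c1c(Cc2c3ccccc3ncc2)sc(n1)N[C:3]([CH:1]1[CH2:4][CH2:7][CH2:5][CH2:2][CH2:6]1)=[O:8]` The origin of the geometries and energies is a neural network potential named OrbMol v2. I read the labels around the ring in order: C1, C4, C7, C5, C2, C6, and back to C1. That gives a six-membered ring of carbons. C1 carries the one substituent. C4 and C6 flank it, and C5 sits across the ring from it. C4, C7, C5, C2 and C6 are plain methylene groups. The motion is a cyclohexane ring passing out of its chair. Now I look at what sits on C1. C3 is a carbonyl carbon, and it holds O8. C3 also holds an amide nitrogen. That nitrogen leads to a five-membered ring with sulfur and nitrogen in it. A methylene bridge then joins this ring to a quinoline. All of that hangs from the single bond C3-C1.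

The drawing leaves several things open. Which way does C3 point in the chair? Is this chair the lower of the two? Where does the ring go when it leaves? Does the substituent stay still? How far does the puckering change?

I take these in turn. In the chair, C3 on C1 is axial. Whether this chair is the lower of the two was not computed. The ring sets out as a chair and finishes as a twist-boat. The ring's puckering amplitude moves from 0.57 Å through 0.58 Å at the saddle to 0.77 Å. The group joined through C3-C1 turns as well.

That settles the shape at the three points, and I turn to the energies. Barriers count from the first minimum, in gas-phase electronic energy. Going from the chair to the transition state costs a barrier of 11.3 kcal/mol. The path started from a single initial conformer. I go on to the twist-boat. Counted from the start, the final form is 6.0 kcal/mol higher. I check where these numbers come from. The potential aims to copy ωB97M-V/def2-TZVPD. From the twist-boat, I read a barrier of 5.3 kcal/mol for the way back. Other ways out of this chair, and the other chair, were not computed.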